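Step to remember, as drawn: `[c:5]1(ccc(cc1[C@@H]1N(C(=O)C)N=C(C1)c1ccc(cc1)Br)Br)[O-:3].[CH3:1][Br:2]>>[CH3:1][O:3][c:5]1c([C@H]2CC(=NN2C(C)=O)c2ccc(cc2)Br)cc(Br)cc1.[Br-:2]`. On the left, O3 carries the negative charge and sits on the ring carbon C5. The ring carbon next to C5 bears a second ring, with an acetyl group on one nitrogen. That second ring has five atoms, two of them nitrogen, and it carries a bromophenyl group. In the bromomethane, C1 bears three hydrogens and Br2. Between the two sides, O3-C1 forms and C1-Br2 breaks. The drawing shows a halide displacement at carbon by an aryloxide.

How high is the barrier of this step? Is that one number? Which kind of energy does it stand in, and where does the count begin?

One convention for these notes: the zero is the isolated molecules, with gas-phase electronic energy, unless noted. Both geometries and energies were obtained with OrbMol v2, a neural network potential. In this plain case the saddle point carries a 3.1 kcal/mol barrier in electronic energy above the separated molecules. The path was traced from a single initial conformer.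

Now change the kind of energy. The treatment of low modes after Grimme places each vibration's entropy between that of a harmonic oscillator and that of a free rotor, the softer the vibration the closer to the rotor, while zero-point energy and enthalpy stay harmonic. With that treatment the saddle point carries a 15.7 kcal/mol barrier in free energy (low modes after Grimme, at 298 K and 1 atm) above the separated molecules. The barrier from the separated molecules grows by 12.6 kcal/mol when free energy takes the place of electronic energy.

Next, the zero. Two partners offer two candidates: the isolated molecules, or the minimum that the substrate and the bromomethane form as a pair. On the second candidate the saddle point carries a 13.2 kcal/mol barrier in electronic energy above the partners' complex. Counting from the two partners' complex instead of the separated molecules puts 10.1 kcal/mol on the electronic barrier. The free-energy counterpart is a 14.5 kcal/mol barrier in free energy above the two partners' complex. The potential was fitted to ωB97M-V in def2-TZVPD.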